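Student: How close can one come to the transition state of this rearrangement from the drawing alone, and where does such an estimate drift?

A good case to test that on. Begin with what the forecaster could see. It had the two structures, `C[C:1]([O:8][C@H:3](c1ccccc1)[CH:7]=[CH2:2])=[CH2:4]` and `C[C:1](=[O:8])[CH2:4][CH2:2]/[CH:7]=[CH:3]/c1ccccc1`, the list of bonds that change, the boat shape of the ring of six reacting atoms, and the method and medium. It had no energy, no distance and no bond order from the calculation.

The drawing itself says a good deal. O8 links C1 and C3. C1 carries a methyl group and is doubly bonded to C4. C3 carries the phenyl ring and is joined to C7, which is doubly bonded to C2. In the step, C4-C2 forms and O8-C3 breaks. C1-O8 rises to a double bond, and so a ketone appears. C3-C7 rises to a double bond next to the phenyl ring. C4-C1 drops to a single bond, and C7-C2 drops to a single bond.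

Now the reasoning. The forecaster reasoned that the methyl group on C1 would loosen the ether bond and stabilise the growing ketone. It thought the phenyl group on C3 was decisive, since the breaking bond is benzylic and the departing carbon should be stabilised as oxygen leaves. The forecaster expected breaking to run ahead of making, with both reacting distances still long. It also expected a clear release of energy, which should keep the transition state from lying late. The forecaster concluded that an advanced break and a lagging closure would place the transition state in the central region. For the barrier, the forecaster argued that a boat should align the two carbon ends poorly and should seat the phenyl group less comfortably than a chair would. It therefore expected the boat to cost several units above its estimate for a chair.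

Then to the computed geometry, starting with the carbon ends that have to meet. The optimised saddle point has a C4-C2 distance of 2.60 Å at the transition state. The forecast of 2.30 Å for C4-C2 was 0.30 Å too short. For reference, the finished bond shows a C4-C2 distance of 1.53 Å at the product end of the path.

The ether bond comes next. It starts from an O8-C3 distance of 1.42 Å at the reactant end of the path, and the saddle point shows an O8-C3 distance of 1.99 Å at the transition state. On this distance, the forecast of 2.05 Å for O8-C3 was 0.06 Å too long, which counts as a hit.

Distances tell only part of how far each bond has come, and bond orders supply the rest. A word on definitions: charges are IAO charges and bond orders are Wiberg bond orders in the IAO basis, at B3LYP-D3(BJ)/def2-SVP. In these terms O8-C3 has made 60% of its change in bond order at the transition state, while C4-C2 has made 21% of its change in bond order. As a single figure for the pair, on average the two forming and breaking bonds stand at 41% of their change in bond order. As to where that puts the saddle point along the path: the blind forecast that the transition state would be central holds: this is a central transition state.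

What remains is the height of the climb. The convention has to be fixed beforehand: energies are given in electronic energy at ωB97M-V/def2-TZVP//B3LYP-D3(BJ)/def2-SVP in the gas phase, unless something else is named, and a barrier is counted from the minimum at the reactant end of the path. Between its two ends the path has a reaction energy of -22.9 kcal/mol in electronic energy between the minima at the two ends of the path at ωB97M-V/def2-TZVP//B3LYP-D3(BJ)/def2-SVP in the gas phase. For the boat saddle point the calculation gives a barrier in electronic energy above the minimum at the reactant end of the path at ωB97M-V/def2-TZVP//B3LYP-D3(BJ)/def2-SVP in the gas phase that comes to 32.4 kcal/mol. Set against that number, the blind forecast of 29.0 kcal/mol for the barrier in electronic energy above the minimum at the reactant end of the path at ωB97M-V/def2-TZVP//B3LYP-D3(BJ)/def2-SVP in the gas phase was 3.4 kcal/mol too low.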